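`c1csc([C:7]#[N+:5][O-:2])c1.C/[CH:8]=[CH:3]/[N+](=O)[O-]`

The ring in which the bonds change has five atoms, O2, N5, C7, C3 and C8, and it closes in the reaction as drawn: `c1csc([C:7]#[N+:5][O-:2])c1.C/[CH:8]=[CH:3]/[N+](=O)[O-]>>C[C@H:8]1[O:2][N:5]=[C:7](c2cccs2)[C@@H:3]1[N+](=O)[O-]`.

The step drawn here, read from left to right, is a 1,3-dipolar cycloaddition of a nitrile oxide to an alkene.

In terms of the labelled atoms, partner A is `[O-:2][N+:5]#[C:7]c1cccs1`, which bears O2, N5 and C7, and partner B is `C/[CH:8]=[CH:3]/[N+](=O)[O-]`, which bears C3 and C8. Two bonds form, C7-C3 and O2-C8. C3-C8 drops to a single bond, and C7-N5 is drawn triple on the left and double in the product. C7 carries the thiophene ring, C3 the nitro group and C8 the methyl group, while O2 and N5 bear opposite formal charges on the left and none in the product ring. The drawing leaves several matters open. Do the two new bonds arise along one path, or does an intermediate separate them? Which partner gives up electrons on the way, and which partner pays for the change of shape? How high is the pass, and where does the step end?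

On the first matter, the path has a single stage, and along the path O2-C8 and C7-C3 change together. The saddle point has a single imaginary frequency of 409i cm-1, and of the stretching of the two forming bonds in the imaginary mode, C7-C3 makes up 60%. Its optimised structure has lengths of 2.26 Å for C7-C3 and 2.10 Å for O2-C8 at the transition state. In the closed ring stand C7-C3 at 1.51 Å at the product end of the path and O2-C8 at 1.45 Å.

Lengths alone leave the electronic picture open, and here the bond orders are of Wiberg's kind, in the IAO basis and the charges are IAO charges, at B3LYP-D3(BJ)/def2-SVP. How far has each new bond come? C7-C3 stands at 26% of its change in bond order at the transition state, and O2-C8 stands at 33% of its change in bond order. On average the two forming bonds stand at 30% of their change in bond order, and the transition state is early. Among the bonds already present, the saddle point shows a bond order of 2.06 for C7-N5 at the transition state, a bond order of 1.50 for C3-C8 and a bond order of 1.37 for O2-N5.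

Now the flow of electrons. Partner A has given up 0.06 e of charge at the transition state, and partner B has taken up 0.06 e of charge at the transition state. Of the two frontier-orbital gaps, the gap from the HOMO of partner B to the LUMO of partner A at B3LYP-D3(BJ)/def2-SVP, 6.2 eV, is larger than the gap from the HOMO of partner A to the LUMO of partner B at B3LYP-D3(BJ)/def2-SVP, 3.9 eV.

The remaining questions concern energy, and unless something else is named, an energy here is an electronic energy with zero-point energy at ωB97M-V/def2-TZVP on geometries from B3LYP-D3(BJ)/def2-SVP in the gas phase and a barrier is counted from the separated molecules. What does the change of shape cost each partner? The electronic distortion energy of partner A at B3LYP-D3(BJ)/def2-SVP in the gas phase, 19.8 kcal/mol, is larger than that of partner B, 6.6 kcal/mol. Set against these costs stands an electronic interaction energy of -21.3 kcal/mol between the two distorted partners at the transition state at B3LYP-D3(BJ)/def2-SVP in the gas phase.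

How high, then, is the pass? The calculation finds a barrier of 10.0 kcal/mol above the separated molecules, in electronic energy with zero-point energy at ωB97M-V/def2-TZVP//B3LYP-D3(BJ)/def2-SVP in the gas phase. The step ends with a -45.0 kcal/mol reaction energy between the separate, relaxed molecules of the two sides, in electronic energy with zero-point energy at ωB97M-V/def2-TZVP//B3LYP-D3(BJ)/def2-SVP in the gas phase.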